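A: On seeing `[H]/N=[CH:2]/[C:1](C)(O)[CH:8]=[CH2:9]` and `[H]/N=[CH:2]/[CH2:9]/[CH:8]=[C:1](\C)O`, the forecaster thought of a shift of a carbon substituent across an allyl framework. As drawn, C2 is the imine carbon. It leaves the carbon that bears the methyl and hydroxyl groups and ends on the terminal vinyl carbon.

B: What do the drawn structures require of the bonds?

A: C1-C2 breaks and C9-C2 forms. C1-C8 rises to a double bond, and C9-C8 drops to a single bond. The reacting atoms C1, C8, C9 and C2 close a ring of four atoms at the transition state.

B: What did the forecaster make of such a ring?

A: The forecaster reasoned that a carbon group could not cross three allyl atoms on one side with retention in an orbital-allowed way. It reasoned that the system would have to twist toward another geometry or take on biradical character with both partial bonds long. Either route should cost a high barrier, in the forecaster's view.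

B: Did it see anything that would soften that?

A: Three things. The forecaster argued that the migrating carbon could engage both termini at once through the orbital of its bond to nitrogen. The forecaster thought that the hydroxyl and methyl groups would stabilise positive or radical character developing on C1. It also expected the enol product to be somewhat more stable than the starting alcohol. The forecaster concluded that these effects should pull the barrier below that of a bare hydrocarbon.

B: And the geometry of the saddle point?

A: The forecaster pictured C2 roughly symmetric between its two partners, and it expected both partial bonds to be stretched beyond a normal single bond. The breaking bond was expected to be slightly the shorter of the two. With lengths so alike and the allyl part delocalised, the forecaster judged that the transition state would be central.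

B: Then to the calculation, geometry at the start. Where does the breaking bond begin?

A: The optimised structures have C1-C2 measuring 1.53 Å at the reactant end of the path and then C1-C2 measuring 1.93 Å at the transition state. On that bond, the forecast of 2.20 Å for C1-C2 was 0.27 Å too long.

B: And the new bond?

A: The saddle point shows C9-C2 measuring 1.97 Å, and the path closes with C9-C2 measuring 1.51 Å at the product end of the path. The blind forecast of 2.25 Å for C9-C2 at the transition state was 0.28 Å too long.

B: How do the two partial bonds compare?

A: C1-C2 at the transition state, 1.93 Å, is shorter than C9-C2, 1.97 Å.

B: Lengths are one gauge. What do the bond orders say?

A: A convention to begin with: by bond order is meant the Wiberg bond order in the IAO basis, by charge the IAO charge, at B3LYP-D3(BJ)/def2-SVP. In the computed saddle point one finds C9-C2 with a bond order of 0.43 at the transition state and C1-C2 with a bond order of 0.37. The allyl part has C1-C8 with a bond order of 1.12 and C9-C8 with a bond order of 1.16.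

B: How far along does that place each bond?

A: C9-C2 stands at 41% of its change in bond order, and C1-C2 stands at 61% of its change in bond order. For the pair, the two forming and breaking bonds have made 51% of their change in bond order on average. As to where the saddle point lies, the blind forecast that the transition state would be central holds: this is a central transition state.

B: Does the path pause anywhere?

A: The path has a single stage.

B: Now the energies. Counted how?

A: Throughout, barriers are counted from the minimum at the reactant end of the path; unless something else is named they are given in electronic energy, in the gas phase, at ωB97M-V/def2-TZVP//B3LYP-D3(BJ)/def2-SVP. The two ends of the path are separated by a -2.1 kcal/mol reaction energy in electronic energy between the minima at the two ends of the path at ωB97M-V/def2-TZVP//B3LYP-D3(BJ)/def2-SVP in the gas phase.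

B: How high is the saddle point, and does the functional matter?

A: The geometry level itself returns a 66.8 kcal/mol barrier in electronic energy above the minimum at the reactant end of the path at B3LYP-D3(BJ)/def2-SVP in the gas phase. A second functional yields a 66.7 kcal/mol barrier in electronic energy above the minimum at the reactant end of the path at M06-2X/def2-TZVP//B3LYP-D3(BJ)/def2-SVP in the gas phase. The third comes to a 69.7 kcal/mol barrier in electronic energy above the minimum at the reactant end of the path at ωB97M-V/def2-TZVP//B3LYP-D3(BJ)/def2-SVP in the gas phase. Against this value, the blind forecast of 42.0 kcal/mol for the barrier in electronic energy above the minimum at the reactant end of the path at ωB97M-V/def2-TZVP//B3LYP-D3(BJ)/def2-SVP in the gas phase was 27.7 kcal/mol too low.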